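Let us write the step on the board and look at it for a while: `CC[C@@H](C)[N@H+:10](Cc1cn(-c2cc(C)nc3ccc(OC)cc23)nn1)[C@:6](Oc1ccccc1)(OC(C)(C)C)[O-:7].c1[c:1]([nH:2]ccc1)=[O:3]>>n1c(cn(n1)-c1cc(nc2c1cc(OC)cc2)C)C[N:10]([C@@:6](Oc1ccccc1)([OH:7])OC(C)(C)C)[C@@H](CC)C.c1c[c:1]([n:2]cc1)[OH:3]`.

The forecaster reasoned that the charge separation in this reactant would be very costly in the gas phase. It reasoned that O7 would be a strongly basic alkoxide. The forecaster thought that N10 would be a strongly acidic ammonium centre. The forecaster pictured the pyridone as a bridge between the two charged ends. Neutralising those adjacent charges should release a great deal of energy. The small separation of N10 and O7 should suit the span of the pyridone, so the bridge should need little reorganisation. The forecaster concluded that the barrier should be low. The forecaster expected the two transfers to be concerted but asynchronous. It reasoned that the alkoxide would be the most powerful driver, so O7-H2 should be nearly formed and somewhat long at the transition state. The forecaster argued that a transient pyridonate-like ring would then pull H10 from N10. That second transfer should be the event near the saddle point, with N10-H10 moderately stretched.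

Now we go back to the drawing and then to the calculation. As drawn, the step is a proton relay by way of 2-pyridone that turns a zwitterionic tetrahedral adduct into the neutral form. On the left, N10 carries H10 and a positive charge, O7 carries a negative charge, and both are bonded to C6, which also bears a phenoxy and a tert-butoxy group. In the pyridone, N2 carries H2 and C1 carries O3. Across the arrow, O7-H2 and H10-O3 form while N10-H10 and N2-H2 break. In the products, O7 carries the former H2, O3 carries the former H10, and N10 carries no hydrogen.

The source of the energies and geometries is OrbMol v2, which is a neural network potential. The measure is gas-phase electronic energy, from the starting minimum; at the start of the path the molecules lie together as a single complex.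

What does the step cost us in energy? The energy balance of the step comes out as a 1.5 kcal/mol reaction energy between the two end minima, with the products still together as one complex. At this level the step is slightly uphill between those minima, so the guess of a large release of energy did not hold. And how high is the saddle point? The calculation arrives at a barrier that comes to 6.3 kcal/mol. The blind guess of 3.0 kcal/mol for the barrier ended up 3.3 kcal/mol too low. Only one starting arrangement and conformer of the partners was followed.

Now we look at the transition state, one bond at a time. We begin with H2 and its new partner O7. The optimised structure has O7-H2 at 1.03 Å at the saddle, and the guess of 1.12 Å for O7-H2 proved 0.09 Å too long. In the product we see an O7-H2 distance of 0.99 Å at the path's product end. For the bond that H2 leaves, the pyridone in the reactant has N2-H2 at 1.05 Å at the reactant end, and the saddle point has N2-H2 measuring 1.60 Å in the transition structure. The other new bond, H10-O3, appears at the saddle point with an H10-O3 separation of 1.29 Å in the transition state, and the product shows H10-O3 at 0.99 Å at the path's product end.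

Lengths are one way to look at these bonds, and bond orders are another. GFN2-xTB provided the Wiberg bond orders. At the saddle point we read O7-H2 with a bond order of 0.71 in the transition state and N2-H2 with a bond order of 0.15 and H10-O3 with a bond order of 0.36. Two carbon-oxygen bonds belong on the board as well: we write down C6-O7 with a bond order of 1.05 and O3-C1 with a bond order of 1.30.

That leaves the bond that gives up H10. For this bond we write N10-H10 with a bond order of 0.51. The reactant has N10-H10 at 1.04 Å at the start of the path, and the saddle point has N10-H10 measuring 1.22 Å at the transition state. The guess of 1.22 Å for N10-H10 was right to the printed digit. The potential imitates ωB97M-V/def2-TZVPD. A shift fitted to DFT on like steps lowered the energy of the saddle point by three tenths of a kcal/mol. Zero-point energy is missing from the electronic energies, and a hydrogen moves in this step.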